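Which groups sit on the reacting atoms of `[H]/N=[C:1](/C)[N:9](N)[C@H:3](N)[OH:5]`? C1 carries a methyl group and a doubly bonded imine nitrogen that bears one hydrogen. N9, the neighbour of C1, carries an amino group and links C1 to C3. C3 carries one hydrogen, an amino group and the hydroxyl oxygen O5, and it is the one stereocentre drawn. Besides that hydrogen, C3 is bound to three heteroatoms: N9, O5 and the nitrogen of its amino group.

What does the step make of this molecule? As drawn, one molecule gives two: `[H]/N=[C:1](/C)[N:9](N)[C@H:3](N)[OH:5]>>N/[N:9]=[CH:3]/N.[H]/N=[C:1](/C)[OH:5]`. Steps of two public data sets, computed anew, with the same pattern of forming, breaking and order-changing bonds between the same elements make up its class.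

Which atoms take part? Four do: C1, N9, C3 and O5. In the reactant they form an open chain that runs from C1 through N9 and C3 to O5, and C1 and O5 are unbonded. The methyl group, the imine nitrogen and both amino groups stay on the atoms that carry them, and O5 keeps its hydrogen.

Which bonds change? C1-O5 forms. N9-C1 breaks, and C3-O5 breaks. C3-N9 rises to a double bond. The hydroxyl group thus passes from C3 to C1, and at the saddle point the reacting atoms form a ring of four atoms.

What is new in the products? `N/[CH:3]=[N:9]/N` has the double bond between C3 and N9, and C3 now bears only one hydrogen and an amino group beside it. `[H]/N=[C:1](/C)[OH:5]` has the new bond from C1 to O5, and C1 now bears a hydroxyl group beside its methyl group and imine nitrogen.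

Gas phase, electronic energies, barriers from the minimum at the reactant end of the path; the geometries come from B3LYP-D3(BJ)/def2-SVP. The barrier of this step: 71.8 kcal/mol at B3LYP/def2-SVP; 71.3 kcal/mol at B3LYP-D3(BJ)/def2-SVP; the move, -0.5 kcal/mol. Eight of ten of the 143 steps of its class computed alike show a move between -1.0 kcal/mol and +0.3 kcal/mol, with a median of -0.3 kcal/mol: this step lies inside that span. Between B3LYP/def2-SVP and B3LYP-D3(BJ)/def2-SVP the class's median move is small, -0.3 kcal/mol: on a next step of this class computed alike it is the allowance that counts: 0.7 kcal/mol around the barrier at B3LYP/def2-SVP with the median added, as in eight of ten or more of these steps. This step's own sum, 71.5 kcal/mol, misses its barrier at B3LYP-D3(BJ)/def2-SVP by 0.2 kcal/mol: within the allowance; taken as it is, the barrier at B3LYP/def2-SVP misses that at B3LYP-D3(BJ)/def2-SVP by 0.5 kcal/mol; this step is one of the 143 steps counted.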